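Question: which bonds change in the step drawn below, and how high is its barrier?

Answer. The groups on the reacting atoms can be read from the reaction as drawn, `C[C@@H:1]([CH2:7]C#N)[N+:4](C)(C)[O-:9]>>C/[CH:1]=[CH:7]\C#N.C[N:4](C)[OH:9]`. On the left, C1 is a stereocentre that carries a methyl group, one hydrogen, the nitrogen N4 and the neighbouring carbon C7. C7 is a methylene carbon: it bears the cyano group and two hydrogens, of which H7 is the one that moves. N4 bears two methyl groups, C1 and O9. The formal positive charge stands on N4 and the formal negative charge on O9, which makes the reactant a neutral amine oxide. A chain of bonds runs from O9 through N4, C1 and C7 to H7, with the oxygen at one end and the hydrogen at the other.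

The right side holds two molecules. In `C/[CH:1]=[CH:7]\C#N`, C1 and C7 are joined by a double bond, the methyl group on C1 and the cyano group on C7 are drawn on the same side of it, and C1 is a stereocentre no longer. In `C[N:4](C)[OH:9]`, N4 keeps its two methyl groups and O9, and O9 now carries the former H7. Both products are neutral, and the formal charges on N4 and O9 are gone.

Setting the two sides against each other gives the bond changes. One bond forms, H7-O9, and two break, H7-C7 and C1-N4. C7-C1 rises to a double bond. The hydrogen thus passes from carbon to oxygen, and the nitrogen departs with that oxygen. One saddle point connects these structures, and the height of the barrier at it is the remaining question.

No structure was relaxed in a solvent: each number there rests on single points at the gas-phase geometries and is set against the gas phase; energies are electronic, at B3LYP-D3(BJ)/def2-SVP, the barrier counted from the minimum at the reactant end of the path; 0.5 kcal/mol or less counts as about the same. For this step the calculation finds a barrier of 11.5 kcal/mol in the gas phase. Acetonitrile raises the barrier by 0.6 kcal/mol in the conductor-like model and lowers it by 1.1 kcal/mol in SMD. Toluene raises the barrier by 0.4 kcal/mol in the conductor-like model and lowers it by 0.8 kcal/mol in SMD: the first counts as about the same as in the gas phase. Between the two solvents in the conductor-like model the barrier differs by 0.2 kcal/mol, which counts as about the same. The charges are IAO charges. As drawn, the named atoms are C1, the carbon with the methyl group; C7, the carbon with the cyano group; N4, the nitrogen; O9, its oxygen; and H7, a hydrogen on C7; at them H7-O9 forms, H7-C7 breaks, C1-N4 breaks and C7-C1 rises to a double bond. Signs aside, the named atoms bear about as much charge at the transition state as at the reactant end of the path. Take 100 steps computed alike whose named atoms bear about as much charge, signs aside, at the transition state: acetonitrile in the conductor-like model lowers the barrier in 51 of them, leaves it about the same in 33 and raises it in 16; this step is among the 16 with the higher barrier; in SMD acetonitrile lowers this step's barrier.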